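Reading the groups off `C[C@@H:4]1[CH:9]=[C:6](OC(F)(F)F)[CH2:3][N:5]=[N:2]1>>C/[CH:4]=[CH:9]\[C:6](OC(F)(F)F)=[CH2:3].[N:5]#[N:2]`: C4 carries a methyl group and one hydrogen and is a stereocentre as drawn, and C3 is a methylene with two hydrogens. The trifluoromethoxy group sits on C6, the ring carbon bonded to C3 on one side and double-bonded to C9 on the other. C9 bears one hydrogen and links C6 to C4. The reactant is a six-membered ring with two adjacent nitrogens joined by a double bond, plus one carbon-carbon double bond. N2 is the nitrogen on C4, N5 the nitrogen on C3. Note to self on what happens: C4-N2 breaks and C3-N5 breaks, and the two nitrogens leave the ring as dinitrogen. N5-N2 rises to a triple bond. The carbon product is an open-chain diene: C4-C9 rises to a double bond, C6-C3 rises to a double bond, and C9-C6 drops to a single bond. C3 ends as a terminal methylene, and the new C4-C9 double bond is drawn in the (Z) form, with C4 no longer a stereocentre.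

48 reactions that we have computed ourselves make up a card (the numbers of one class's reactions, counted together) of this reaction's class: each is, as drawn, a retro-Diels-Alder loss of dinitrogen from a 3,6-dihydropyridazine to a diene; all of them start from a 3,6-dihydropyridazine with groups beside nitrogen and on the double bond; of each the card counts the path that forms the new stereogenic double bond in the (Z) form. The level is ωB97M-V/def2-TZVP//B3LYP-D3(BJ)/def2-SVP in the gas phase, the energies are electronic, and a barrier counts from the minimum at the reactant end of the path. The card's barriers have a median of 14.0 kcal/mol; eight of ten lie between 11.0 kcal/mol and 16.7 kcal/mol. As an estimate for a member left out, the median of the others has a mean absolute error of 2.1 kcal/mol; for 40% of the members it lies within two kcal/mol. This reaction's own estimate, made without it, is 14.0 kcal/mol. The barrier that the calculation finds for this reaction is 15.0 kcal/mol. The range of eight in ten of the card's barriers has this one inside it. The estimate is 1.0 kcal/mol too low; this miss is smaller than the card's mean error, 2.1 kcal/mol. The card tells the two breaking bonds by their length: in each of its reactions the shorter one and the longer one; at the saddle point, the shorter breaking bond (C4-N2 here) measures 1.71 Å to 1.84 Å in eight of ten of the card's reactions, 1.80 Å by the card's estimate and 1.81 Å in the calculation; the longer breaking bond (C3-N5 here) measures 1.85 Å to 1.97 Å in eight of ten of the card's reactions, 1.88 Å by the card's estimate and 1.89 Å in the calculation.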